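The forecaster could see the structures, the bonds that change, the level and the medium. It could see no number of the calculation. So I start where it started, with the drawing. The reaction is `C=[CH:2][CH:8]([OH:1])[NH2:3].O=[C:7]=[NH:5]>>[O:1]=[CH:8][NH2:3].C=[CH:2][C:7](=O)[NH2:5]`. Partner A is `C=[CH:2][CH:8]([NH2:3])[OH:1]`, which bears O1, C2, N3, H1 and C8, and partner B is `[NH:5]=[C:7]=O`, which bears N5 and C7.

I read the changes off the labels. C2-C7 forms and H1-N5 forms. C8-C2 breaks and O1-H1 breaks. So the vinyl group leaves C8 for C7, and H1 leaves O1 for N5. C8 ends up in `[NH2:3][CH:8]=[O:1]` and C7 ends up in `C=CC(N)=O`. At the transition state six of the seven named atoms form a ring, and N3 stands outside it.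

Now the height of the pass, as seen from the drawing alone. The forecaster reasoned that cleaving a carbon-carbon sigma bond in a thermal pericyclic process would be costly. It thought that the vinyl carbon would be no soft nucleophile. It expected a barrier above those of simple hydrogen transfers and below that of a stepwise radical fragmentation. Then the geometry. The forecaster expected C8-C2 to be well stretched at the transition state. The forecaster reasoned that H1 would move easily once the carbonyl began to form, and that O1-H1 would be displaced less far. Then the position of the saddle. The forecaster reasoned that the exothermic formation of two carbonyl-containing products would pull the saddle toward the reactant side. It reasoned that the carbon-carbon cleavage would still have to be well advanced. It judged the position central.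

That ends the forecast. Now I turn to the calculation, and I begin with the saddle point itself. It has a single imaginary frequency of 562i cm-1. Which bonds carry that motion? Of the stretching of the four forming and breaking bonds in the imaginary mode, C8-C2 makes up 40%. Of the stretching of the four forming and breaking bonds in the imaginary mode, O1-H1 makes up 7%. The path has a single stage.

I take the bond that is being cut. The path begins with C8-C2 at 1.52 Å at the reactant end of the path. Then the saddle point shows C8-C2 at 1.80 Å at the transition state, and the forecast of 2.15 Å for C8-C2 was 0.35 Å too long.

The old bond of the hydrogen is next. I see O1-H1 at 0.98 Å at the reactant end of the path and then O1-H1 at 1.04 Å at the transition state. The forecast of 1.25 Å for O1-H1 was 0.21 Å too long.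

I settle the new bonds too. They stand at C2-C7 at 1.73 Å and H1-N5 at 1.55 Å. The finished molecules have C2-C7 at 1.50 Å at the product end of the path and H1-N5 at 1.02 Å.

So much for where the atoms are. How high is the pass? What follows is electronic energy at B3LYP-D3(BJ)/def2-SVP in the gas phase wherever nothing else is named, with each barrier counted from the complex of the two partners. The calculation gives a barrier of 42.4 kcal/mol in electronic energy above the complex of the two partners at B3LYP-D3(BJ)/def2-SVP in the gas phase. The blind forecast of 32.0 kcal/mol for the barrier in electronic energy above the complex of the two partners at B3LYP-D3(BJ)/def2-SVP in the gas phase was 10.4 kcal/mol too low.

The step ends with a reaction energy of -27.8 kcal/mol in electronic energy between the minima at the two ends of the path at B3LYP-D3(BJ)/def2-SVP in the gas phase.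

Next I pull the two partners apart at the saddle point. The electronic distortion energy of partner A at B3LYP-D3(BJ)/def2-SVP in the gas phase, 42.5 kcal/mol, and that of partner B, 41.9 kcal/mol, are about the same. Against that stands an electronic interaction energy of -48.2 kcal/mol between the two distorted partners at the transition state at B3LYP-D3(BJ)/def2-SVP in the gas phase.

Which way does the charge run? I need a convention here. Bond orders are Wiberg bond orders in the IAO basis and charges are IAO charges. The frontier orbitals come in at this point. The gap from the HOMO of partner B to the LUMO of partner A, 8.4 eV, is larger than the gap from the HOMO of partner A to the LUMO of partner B, 6.9 eV. Partner A has given up 0.34 e of charge at the transition state, and partner B has taken up 0.34 e of charge at the transition state. I check this on the atoms of partner B. On C7 I find a charge of 0.54 e on C7 at the reactant end of the path and a charge of 0.43 e on C7 at the transition state. On N5 the pair is a charge of -0.49 e on N5 at the reactant end of the path and a charge of -0.58 e on N5 at the transition state.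

Last come the bonds themselves. The saddle point carries a bond order of 0.62 for C2-C7 and a bond order of 0.25 for H1-N5. For the two breaking bonds, the bond order of C8-C2 at the transition state, 0.62, and that of O1-H1, 0.62, are about the same.

How far has each bond come? On the forming side, C2-C7 has covered 61% of the way to its product bond order at the transition state, and H1-N5 has covered 25% of the way to its product bond order. On the breaking side, C8-C2 has covered 37% of the way to its product bond order, and O1-H1 has covered 24% of the way to its product bond order. On average the four forming and breaking bonds stand at 37% of their change in bond order. The blind forecast that the transition state would be central does not hold: the transition state is early. B3LYP-D3(BJ)/def2-SVP puts this step's barrier too low: on the same geometries ωB97M-V/def2-TZVP gives 51.0 kcal/mol. On the same geometries ωB97M-V/def2-TZVP puts this step's reaction energy about 4 kcal/mol higher than B3LYP-D3(BJ)/def2-SVP does, which would make it about -24 kcal/mol.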